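Start with the drawing: `C=C/[CH:7]=[CH:6]\[CH:5]=[CH:2]/[CH2:1]N(C)C(C)=O>>C=C[CH2:7]/[CH:6]=[CH:5]\[CH:2]=[CH:1]\N(C)C(C)=O`. C1 carries H1 and the nitrogen of an acetamide group, and that nitrogen also bears a methyl group. C2, next to it, has a double bond to C5, and C6 has a double bond to C7. C7, at the far end, carries a vinyl group. The H1-C7 bond forms and the H1-C1 bond breaks. C1-C2 and C5-C6 each rise to a double bond, while C2-C5 and C6-C7 each drop to a single bond.

The step drawn here, read from left to right, is a [1,5]-sigmatropic hydrogen shift.

The forecaster pictured a single step with the chain coiled so that H1 could reach C7. It reasoned that cyclic delocalization should favour the shift. It expected the twisting of the chain ends to cost energy. It thought the nitrogen on C1 should ease the loss of H1 and bring the barrier down a little. For the overall energy, the forecaster reasoned that breaking up the conjugated chain would cost something. It expected conjugation of the nitrogen lone pair with the new diene to repay that cost, helped by a trans double bond at the nitrogen end. The step should therefore run downhill.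

How high is the climb? Barriers are counted from the reactant at its lowest located minimum; unless something else is named they are given in electronic energy, in the gas phase, at ωB97M-V/def2-TZVP//B3LYP-D3(BJ)/def2-SVP. The calculation gives a 37.8 kcal/mol barrier in electronic energy above the reactant at its lowest located minimum at ωB97M-V/def2-TZVP//B3LYP-D3(BJ)/def2-SVP in the gas phase. The blind forecast of 24.0 kcal/mol for the barrier in electronic energy above the reactant at its lowest located minimum at ωB97M-V/def2-TZVP//B3LYP-D3(BJ)/def2-SVP in the gas phase came out 13.8 kcal/mol too low.

Next on the ladder comes a 34.3 kcal/mol barrier in electronic energy with zero-point energy above the reactant at its lowest located minimum at ωB97M-V/def2-TZVP//B3LYP-D3(BJ)/def2-SVP in the gas phase. The enthalpy of activation is the difference in enthalpy between the saddle point and the reactant, the cost of reaching the saddle point before any entropy term is charged. The same saddle point shows a 33.6 kcal/mol barrier in enthalpy above the reactant at its lowest located minimum at ωB97M-V/def2-TZVP//B3LYP-D3(BJ)/def2-SVP in the gas phase. One step on stands a 36.0 kcal/mol barrier in free energy (harmonic, 1 atm) above the reactant at its lowest located minimum at ωB97M-V/def2-TZVP//B3LYP-D3(BJ)/def2-SVP in the gas phase. One variant of it is a 36.0 kcal/mol barrier in free energy (harmonic, 1 M) above the reactant at its lowest located minimum at ωB97M-V/def2-TZVP//B3LYP-D3(BJ)/def2-SVP in the gas phase. Another is a 35.4 kcal/mol barrier in free energy (low modes after Grimme, 1 atm) above the reactant at its lowest located minimum at ωB97M-V/def2-TZVP//B3LYP-D3(BJ)/def2-SVP in the gas phase. The last combines both changes: a 35.4 kcal/mol barrier in free energy (low modes after Grimme, 1 M) above the reactant at its lowest located minimum at ωB97M-V/def2-TZVP//B3LYP-D3(BJ)/def2-SVP in the gas phase.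

Now keep the geometries and change the method. The barrier in electronic energy above the reactant at its lowest located minimum in the gas phase, always with the saddle point and the minima on both sides as optimised at B3LYP-D3(BJ)/def2-SVP, comes to 35.3 kcal/mol at B3LYP-D3(BJ)/def2-SVP, 36.5 kcal/mol at B3LYP-D3(BJ)/def2-TZVP, 37.6 kcal/mol at M06-2X/6-31G(d), 37.5 kcal/mol at ωB97X-D/def2-TZVP and 37.8 kcal/mol at ωB97M-V/def2-TZVP. Three shifts spell this out. Set against B3LYP-D3(BJ)/def2-SVP, B3LYP-D3(BJ)/def2-TZVP//B3LYP-D3(BJ)/def2-SVP raises the barrier, counted from the reactant at its lowest located minimum, by 1.2 kcal/mol, both in electronic energy in the gas phase. Likewise, set against B3LYP-D3(BJ)/def2-SVP, M06-2X/6-31G(d)//B3LYP-D3(BJ)/def2-SVP raises the barrier, counted from the reactant at its lowest located minimum, by 2.2 kcal/mol, both in electronic energy in the gas phase. In the same way, set against B3LYP-D3(BJ)/def2-SVP, ωB97X-D/def2-TZVP//B3LYP-D3(BJ)/def2-SVP raises the barrier, counted from the reactant at its lowest located minimum, by 2.2 kcal/mol, both in electronic energy in the gas phase.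

Solvent comes last. Going from the gas phase to a conductor-like polarizable continuum model of acetonitrile at B3LYP-D3(BJ)/def2-SVP, in electronic energy, moves the barrier, counted from the reactant at its lowest located minimum, by 0.9 kcal/mol, which counts as about the same. Alongside it, going from the gas phase to the SMD (solvation model based on density) continuum model of acetonitrile at B3LYP-D3(BJ)/def2-SVP, in electronic energy, moves the barrier, counted from the reactant at its lowest located minimum, by 0.8 kcal/mol, which counts as about the same. For the other solvent, going from the gas phase to a conductor-like polarizable continuum model of toluene at B3LYP-D3(BJ)/def2-SVP, in electronic energy, moves the barrier, counted from the reactant at its lowest located minimum, by 0.5 kcal/mol, which counts as about the same. Likewise, going from the gas phase to the SMD (solvation model based on density) continuum model of toluene at B3LYP-D3(BJ)/def2-SVP, in electronic energy, moves the barrier, counted from the reactant at its lowest located minimum, by 0.4 kcal/mol, which counts as about the same.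

That leaves where the step leads. The step ends with a -7.3 kcal/mol reaction energy in electronic energy between the minima at the two ends of the path at ωB97M-V/def2-TZVP//B3LYP-D3(BJ)/def2-SVP in the gas phase. Beside it stands a -7.0 kcal/mol reaction energy in electronic energy between the minima at the two ends of the path at B3LYP-D3(BJ)/def2-SVP in the gas phase. The third figure is a -3.0 kcal/mol reaction energy in electronic energy between the separate, relaxed molecules of the two sides at ωB97M-V/def2-TZVP//B3LYP-D3(BJ)/def2-SVP in the gas phase. The blind forecast of -3.0 kcal/mol for the reaction energy in electronic energy between the separate, relaxed molecules of the two sides at ωB97M-V/def2-TZVP//B3LYP-D3(BJ)/def2-SVP in the gas phase came out exactly right, which counts as a hit.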